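Same two molecules, two ways to join them. I lay out the fork now. I start with `FC(F)(F)[C:8]#[N+:4][O-:1]` and `CO/[CH:6]=[CH:9]/C#N`. In the first molecule I read a chain of three atoms: O1 on N4, N4 on C8. O1 carries the negative formal charge, N4 carries the positive one, and a triple bond joins N4 to C8. The trifluoromethyl group stands on C8. In the second molecule a double bond joins C6 to C9. The methoxy group stands on C6 and the cyano group stands on C9. The ends of the chain are C8 and O1. The ends of the double bond are C6 and C9. Each end of the chain must find one end of the double bond, and I count exactly two ways to pair them.

I call the first the cyano-bearing carbon at carbon path. There C8-C9 forms and O1-C6 forms, and the product is `CO[C@@H:6]1[O:1][N:4]=[C:8](C(F)(F)F)[C@H:9]1C#N`. C9, with its cyano group, ends up on C8. C6, with its methoxy group, ends up on O1. I call the second the cyano-bearing carbon at oxygen path. There C8-C6 forms and O1-C9 forms, and the product is `CO[C@@H:6]1[C:8](C(F)(F)F)=[N:4][O:1][C@H:9]1C#N`. Now C9 and its cyano group end up on O1, and C6 and its methoxy group end up on C8.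

The two paths share a lot. In each, a ring of five atoms closes, made of O1, N4, C8, C6 and C9. In each, C8-N4 drops to a double bond and the bond between C6 and C9 drops to a single bond. What differs is which end meets which.

Two questions stay open. Which pairing comes to the lower barrier? And what sets the two transition states apart?

I go to the transition states now. The bond orders are of Wiberg's kind, in the IAO basis and the charges are IAO charges, at B3LYP-D3(BJ)/def2-SVP. I take the first path: on average the two forming bonds stand at 25% of their change in bond order at the transition state of the cyano-bearing carbon at carbon path. I take the second path: on average the two forming bonds stand at 31% of their change in bond order at the transition state of the cyano-bearing carbon at oxygen path. Where do these points stand on the way to the products? The transition state is early in both paths.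

Next I need heights. What follows is electronic energy at ωB97M-V/def2-TZVP on geometries from B3LYP-D3(BJ)/def2-SVP in the gas phase wherever nothing else is named, with each barrier counted from the separated molecules. I put the two paths side by side: from the cyano-bearing carbon at carbon path to the cyano-bearing carbon at oxygen path the barrier in electronic energy above the separated molecules at ωB97M-V/def2-TZVP//B3LYP-D3(BJ)/def2-SVP in the gas phase goes up by 5.7 kcal/mol, from 12.5 kcal/mol to 18.2 kcal/mol. The cyano-bearing carbon at carbon path is favoured over the cyano-bearing carbon at oxygen path, of the paths computed. A second pair of barriers comes from the calculation as well: the barrier in electronic energy above the separated molecules at B3LYP-D3(BJ)/def2-SVP in the gas phase on the cyano-bearing carbon at oxygen path, 12.3 kcal/mol, is higher than that on the cyano-bearing carbon at carbon path, 7.7 kcal/mol. And the products? The reaction energy in electronic energy between the separate, relaxed molecules of the two sides at ωB97M-V/def2-TZVP//B3LYP-D3(BJ)/def2-SVP in the gas phase on the cyano-bearing carbon at carbon path, -50.3 kcal/mol, is lower than that on the cyano-bearing carbon at oxygen path, -40.8 kcal/mol.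

Now I look at what separates the transition states, one question at a time. How evenly do the two forming bonds progress? The synchronicity at the transition state of the cyano-bearing carbon at carbon path, 0.76, and that at the transition state of the cyano-bearing carbon at oxygen path, 0.75, are about the same. Which bond has come further on the second path? At the transition state of the cyano-bearing carbon at oxygen path, C8-C6 is further along than O1-C9.

Then the charges. I start at the two carbons of the old double bond. On the first path they carry 0.14 e on C6 at the transition state of the cyano-bearing carbon at carbon path and -0.24 e on C9. On the second path they carry 0.09 e on C6 at the transition state of the cyano-bearing carbon at oxygen path and -0.22 e on C9. Next is the carbon end of the chain: the charge on C8 at the transition state of the cyano-bearing carbon at oxygen path, -0.06 e, is more negative than that at the transition state of the cyano-bearing carbon at carbon path, -0.03 e. The oxygen end comes next: the charge on O1 at the transition state of the cyano-bearing carbon at carbon path, -0.33 e, is more negative than that at the transition state of the cyano-bearing carbon at oxygen path, -0.26 e. Does the charge on O1 at the transition state go along with the barrier? In this pair the lower barrier in electronic energy above the separated molecules at ωB97M-V/def2-TZVP//B3LYP-D3(BJ)/def2-SVP in the gas phase goes with the more negative charge on O1 at the transition state.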